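At the saddle point of `COC(=O)[N:1]=[N+:9]=[N-:5].CC(=O)N[C:7](C)=[CH2:3]>>COC(=O)[N:1]1[N:9]=[N:5][CH2:3][C@@:7]1(C)NC(C)=O` the reacting atoms form a ring of five atoms: N1, N9, N5, C3 and C7. Start with what a chemist can read off the drawing. The azide `COC(=O)[N:1]=[N+:9]=[N-:5]` carries a methoxycarbonyl group on N1, N9 is its middle nitrogen with the formal positive charge, and N5 is its end nitrogen with the formal negative charge. The alkene `[CH2:3]=[C:7](C)NC(C)=O` has a methylene end, C3, and a substituted end, C7, which bears a methyl group and the nitrogen of an acetamide group. N5 is joined to the methylene end and N1 to the substituted end, so a ring closes. In the same step N1-C7 forms, N5-C3 forms, C7-C3 drops to a single bond and N1-N9 drops to a single bond. As drawn, from left to right, this step is a 1,3-dipolar cycloaddition of an azide to an alkene.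

The saddle point and the minima on both sides were optimised at B3LYP-D3(BJ)/def2-SVP, and every other level here is a single point on those geometries. How high is the barrier of this step, and how far does that number differ from one level to the next? What does each level give for the energy between the two ends of the path? The setting, unless another is named: electronic energy, B3LYP-D3(BJ)/def2-SVP, the gas phase, with a barrier measured from the complex of the two partners.

Take the shifts one level at a time. The opening swap touches the basis set alone, and with B3LYP-D3(BJ)/def2-SVP as the reference, B3LYP-D3(BJ)/6-31G(d)//B3LYP-D3(BJ)/def2-SVP gives a barrier, counted from the complex of the two partners, that is 2.7 kcal/mol lower, in electronic energy in the gas phase. Now the functional changes while that basis set stays, and with B3LYP-D3(BJ)/def2-SVP as the reference, M06-2X/6-31G(d)//B3LYP-D3(BJ)/def2-SVP gives a barrier, counted from the complex of the two partners, that is 3.1 kcal/mol higher, in electronic energy in the gas phase. Keeping this new functional and changing the basis set, with B3LYP-D3(BJ)/def2-SVP as the reference, M06-2X/def2-TZVP//B3LYP-D3(BJ)/def2-SVP gives a barrier, counted from the complex of the two partners, that is 7.0 kcal/mol higher, in electronic energy in the gas phase. Two levels remain, each with another functional and another basis set. For the one, with B3LYP-D3(BJ)/def2-SVP as the reference, ωB97M-V/def2-TZVP//B3LYP-D3(BJ)/def2-SVP gives a barrier, counted from the complex of the two partners, that is 4.4 kcal/mol higher, in electronic energy in the gas phase. For the other, with B3LYP-D3(BJ)/def2-SVP as the reference, ωB97X-D/6-311+G(d,p)//B3LYP-D3(BJ)/def2-SVP gives a barrier, counted from the complex of the two partners, that is 3.5 kcal/mol higher, in electronic energy in the gas phase.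

Now for the barriers themselves, in that same order: on the geometries optimised at B3LYP-D3(BJ)/def2-SVP, the saddle point's and those of the minima on both sides, the barrier in electronic energy above the complex of the two partners in the gas phase comes to 21.6 kcal/mol at B3LYP-D3(BJ)/def2-SVP, 18.9 kcal/mol at B3LYP-D3(BJ)/6-31G(d), 24.7 kcal/mol at M06-2X/6-31G(d), 28.6 kcal/mol at M06-2X/def2-TZVP, 26.0 kcal/mol at ωB97M-V/def2-TZVP and 25.1 kcal/mol at ωB97X-D/6-311+G(d,p).

The other end of the path is the product `COC(=O)[N:1]1[N:9]=[N:5][CH2:3][C@@:7]1(C)NC(C)=O`, which as drawn has a five-membered ring with the methoxycarbonyl group on N1 and the methyl group and acetamide nitrogen on C7. Going through the levels in the same order, the step starts with a reaction energy of -17.1 kcal/mol in electronic energy between the minima at the two ends of the path at B3LYP-D3(BJ)/def2-SVP in the gas phase. The same two minima carry a reaction energy of -20.0 kcal/mol in electronic energy between the minima at the two ends of the path at B3LYP-D3(BJ)/6-31G(d)//B3LYP-D3(BJ)/def2-SVP in the gas phase. Next stands a reaction energy of -26.7 kcal/mol in electronic energy between the minima at the two ends of the path at M06-2X/6-31G(d)//B3LYP-D3(BJ)/def2-SVP in the gas phase, and behind it comes a reaction energy of -20.7 kcal/mol in electronic energy between the minima at the two ends of the path at M06-2X/def2-TZVP//B3LYP-D3(BJ)/def2-SVP in the gas phase. The remaining two entries are a reaction energy of -24.1 kcal/mol in electronic energy between the minima at the two ends of the path at ωB97M-V/def2-TZVP//B3LYP-D3(BJ)/def2-SVP in the gas phase and a reaction energy of -23.6 kcal/mol in electronic energy between the minima at the two ends of the path at ωB97X-D/6-311+G(d,p)//B3LYP-D3(BJ)/def2-SVP in the gas phase.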